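Look at what sits on the reacting atoms in `CC(C)(C)[N+:3](=[CH2:5])[O-:9].CO[C:7]#[CH:2]>>CO[C:7]1=[CH:2][CH2:5][N:3](C(C)(C)C)[O:9]1`. As drawn, from left to right, this step is a 1,3-dipolar cycloaddition of a nitrone to an alkyne. What do you have on the left? The nitrone `[CH2:5]=[N+:3]([O-:9])C(C)(C)C` carries a tert-butyl group on N3, and N3 holds a formal positive charge. O9, bonded to N3, holds the formal negative charge, and C5, double-bonded to N3, is a methylene end with two hydrogens. The alkyne `[CH:2]#[C:7]OC` has a methoxy group on C7, while C2, its other end, bears one hydrogen. Which bonds form? Two of them: C5-C2 and O9-C7. And the multiple bonds you started with? C5-N3 drops to a single bond, and C2-C7, a triple bond on the left, stands as a double bond on the right. You end with `CO[C:7]1=[CH:2][CH2:5][N:3](C(C)(C)C)[O:9]1`, a five-membered ring of C7, C2, C5, N3 and O9 that carries no formal charges. C7 now bears both O9 and the methoxy oxygen. Every barrier is taken from the separated molecules; barriers are told in electronic energy, at B3LYP-D3(BJ)/def2-SVP; nothing was optimised in a solvent model: the gas-phase geometries are kept, and the energy in such a model is computed on them as they are. In the gas phase this step's barrier is 5.7 kcal/mol; in a conductor-like polarizable continuum model of toluene it is 8.1 kcal/mol; the shift with the change of medium is +2.4 kcal/mol. Taking the 474 counted steps of the class together, the median shift of the barrier is +2.1 kcal/mol; eight of ten lie between +1.3 kcal/mol and +2.7 kcal/mol; this step, itself counted, lies within that span. As for a further step of this class, the barrier in the gas phase plus 2.1 kcal/mol serves as the estimate of the one in the conductor-like model of toluene, plus or minus 0.8 kcal/mol, the span's greatest distance from the median; the margin tells how well the one medium's barrier can stand in for the other's, nothing on the continuum model's accuracy. This step's barrier by the rule is 5.7 kcal/mol plus 2.1 kcal/mol, which is 7.8 kcal/mol, while the conductor-like model of toluene gives 8.1 kcal/mol; the gap, 0.3 kcal/mol, lies inside the margin; had nothing been added, 2.4 kcal/mol would lie between the two.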